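As a synthetic chemist I start with what sits on the atoms that react, and the drawing gives all of it: `[CH:5]#[N+:6][CH2-:1].NC(=O)[CH:7]=[CH2:2]>>NC(=O)[C@@H:7]1[CH:5]=[N:6][CH2:1][CH2:2]1`. In `[CH:5]#[N+:6][CH2-:1]` C5 carries one hydrogen and C1 carries two. N6 stands between them with the formal positive charge, and C1 has the formal negative charge. In `NC(=O)[CH:7]=[CH2:2]` the two alkene carbons differ. C2 is a methylene end with two hydrogens. C7 carries one hydrogen and the primary amide group, joined through its carbonyl carbon. Apart from hydrogen, then, the one group on any reacting atom in this step is that amide group, on C7.

The step drawn here, read from left to right, is a 1,3-dipolar cycloaddition of a nitrile ylide to an alkene.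

Now I follow the atoms from left to right. The ylide brings a chain of three atoms, C5, N6 and C1, and the alkene brings C7 and C2. Two bonds form. C5-C7 is a new bond from the triple-bonded end of the ylide to the amide-bearing carbon. C1-C2 is a new bond from the methylene end of the ylide to the methylene end of the alkene. C7-C2 drops to a single bond. Nothing is drawn as breaking outright. The triple bond of the ylide appears in the product as a double bond to nitrogen, and the two formal charges are gone, for the product is neutral as drawn.

That product, `NC(=O)[C@@H:7]1[CH:5]=[N:6][CH2:1][CH2:2]1`, is a five-membered ring of four carbons and one nitrogen. Going round it, the atoms run C7, C5, N6, C1, C2 and back to C7. C7 carries the amide group and one hydrogen, and it is drawn with a defined configuration. It lies next to C5, so the amide-bearing carbon is bonded to the carbon of the ring's double bond. C5 keeps its one hydrogen, while C1 and C2 are the two methylene groups of the ring. The amide group comes through whole, and none of its atoms takes part in the bonds that change.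

What remains is the path between the complex of the two partners and this ring: how far have C5-C7 and C1-C2 come at the saddle point?

Counted from the complex of the two partners, the energies are electronic, at B3LYP-D3(BJ)/def2-SVP in the gas phase; how far a bond has come is measured by the share made of its change in Wiberg bond order from end to end of the path. The barrier comes to 6.9 kcal/mol, the reaction energy to -62.7 kcal/mol. The saddle point has C5-C7 at 2.49 Å (bond order 0.20) and C1-C2 at 2.38 Å (bond order 0.27). On the mean the two forming bonds have come 23% of their way at the saddle point; the 166 steps of its class computed alike show a median of 23%, eight of ten between 17% and 27%: this step lies inside that span. Up to a reaction energy of -61.9 kcal/mol, their median, these steps make up the more downhill half, with saddle points at a median of 22%; the other half at 24%: in this class the bonds have come less far at the saddle points of the more downhill steps; this step is of the more downhill half. Three classes, computed alike and ordered by their median reaction energies, each with that median and, behind it, the median of how far the bonds have come at its saddle points: this step's class, 166 steps: -61.9 kcal/mol, 23%; a 1,3-dipolar cycloaddition of a nitrone to an alkene, 415 steps: -20.9 kcal/mol, 39%; a loss of dinitrogen from a 2,5-disubstituted tetrazole to a nitrile imine, 74 steps: +20.4 kcal/mol, 68%. On a next step of this step's class allow for 6 points to either side of the class's median: eight of ten or more of its steps lie within that; less far the more downhill that next step is. For steps of this kind the more reliable ωB97M-V/def2-TZVP puts the reaction energy about 8 kcal/mol lower than B3LYP-D3(BJ)/def2-SVP does, which would make it about -71 kcal/mol for this step. At ωB97M-V/def2-TZVP the median reaction energy for this step's class would be about -70 kcal/mol in place of -61.9 kcal/mol.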